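`COC(OC)/[C:9](=[CH:7]/[CH-:2][N+:3](C)=[CH2:8])[CH3:6]`

The bonds to be made and broken are H6-C8 and H6-C6, and the reaction that calls for them is `COC(OC)/[C:9](=[CH:7]/[CH-:2][N+:3](C)=[CH2:8])[CH3:6]>>COC(OC)[C:9](/[CH:7]=[CH:2]\[N:3](C)[CH3:8])=[CH2:6]`.

As drawn, from left to right, this step is a [1,6] shift of hydrogen from a methyl group, cis to the dipole on the far carbon of the vinyl group, to the methylene end of a vinyl azomethine ylide, giving an N-methyl-1-aminodiene.

What is the reactant? It is an open chain with formal charges on two neighbouring atoms: N3 is positive and C2 is negative. N3 carries a methyl group and is double-bonded to the methylene carbon C8. C2 bears one hydrogen and is joined to C7, which also bears one hydrogen and is double-bonded to C9. C9 carries the methyl carbon C6, which holds H6, and a carbon bearing two methoxy groups and one hydrogen.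

Which atoms exchange the hydrogen? H6-C6 breaks and H6-C8 forms. Along the chain, C9, C7, C2 and N3 stand between C6 and C8.

What else changes in the drawing? C6-C9 rises to a double bond, and C7-C2 rises to a double bond. C9-C7 drops to a single bond, and N3-C8 drops to a single bond. The product carries no formal charges: C6 is now a methylene end, and C8 is a methyl group on N3.

Measured from the reactant at its lowest located minimum, the two barriers share one level, B3LYP-D3(BJ)/def2-SVP in the gas phase, which also gave geometries and harmonic frequencies; in this class one molecule passes through the saddle point.

The zero-point energy is the vibrational energy left at absolute zero; the saddle point's share less the starting point's is added to the electronic barrier.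

A correction of -1.4 kcal/mol leads from this step's barrier of 5.9 kcal/mol in electronic energy to 4.5 kcal/mol with zero-point energy.

The class is counted over 127 steps: their median correction is -1.6 kcal/mol, and four in five of them fall between -2.1 kcal/mol and -1.2 kcal/mol; the step told here lies inside that range.

On a further step of the class take 1.6 kcal/mol off the electronic barrier and keep a margin of 0.5 kcal/mol: that held in at least four of five counted steps.

5.9 kcal/mol less 1.6 kcal/mol leaves 4.3 kcal/mol; computed: 4.5 kcal/mol; the gap, 0.2 kcal/mol, lies inside the margin.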